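Notes on this step, drawn as `C[c:8]1[n:3][cH:10][cH:6][n:2][n:4]1.CS[CH:11]=[CH2:1]>>CS[C@@H:11]1[C@:8]2(C)[N:3]=[CH:10][C@@H:6]([N:2]=[N:4]2)[CH2:1]1`.

The forecaster reasoned that the three ring nitrogens would pull density out of the ring's pi system, and that the methylthio group would push density onto the terminal carbon C1. As drawn, from left to right, this step is a Diels-Alder reaction of an azine with an alkene. Partner A is `C[c:8]1[n:3][cH:10][cH:6][n:2][n:4]1`, which bears N2, N3, N4, C6, C8 and C10, and partner B is `[CH2:1]=[CH:11]SC`, which bears C1 and C11.

Reading the drawing: C8 carries the methyl group and is bonded to N3 and N4, C6 carries a hydrogen and is bonded to N2 and C10, and C11 carries the sulfur. Two bonds form, C8-C11 and C6-C1. N4-N2 rises to a double bond, and so does N3-C10. C11-C1 drops to a single bond.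

The forecaster concluded that electron flow from the alkene into the ring would organise the step, and that the two new bonds would not form to the same extent. The forecaster mistook C6 for the most electron-deficient terminus, which in this ring is C8, between two nitrogens, and argued that C1 would be the nucleophilic end. It reasoned that sulfur would stabilise positive charge building at C11 and that the methyl group would make C8 less eager. It expected C6-C1 near a typical partially formed carbon-carbon distance and C8-C11 well beyond that. The forecaster judged that most of the stabilisation from bond formation would come only past the saddle, so that the transition state should be central, roughly midway. For the barrier, the forecaster reasoned that the methyl group would slightly deactivate the ring and that the methylthio group would be only a moderate donor. It also expected a free-energy cost from two molecules losing translational and rotational freedom.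

Now the calculation. The path has a single stage, with a single imaginary frequency of 538i cm-1.

How long are the new bonds at the saddle? The calculation has C8-C11 measuring 2.36 Å at the transition state. The forecast of 2.65 Å for C8-C11 was 0.29 Å too long. Now C6-C1: the optimised structure has C6-C1 measuring 1.96 Å. The forecast of 2.15 Å for C6-C1 was 0.19 Å too long. For scale, the path gives C8-C11 measuring 1.58 Å at the product end of the path and C6-C1 measuring 1.55 Å.

How far have the bonds come? By bond order is meant the Wiberg bond order in the IAO basis, by charge the IAO charge, at B3LYP-D3(BJ)/def2-SVP. The computed values are a C8-C11 bond order of 0.29 at the transition state and a C6-C1 bond order of 0.51. Inside the ring there are an N4-N2 bond order of 1.62 and an N3-C10 bond order of 1.62. C6-C1 is further along than C8-C11 at the transition state. In terms of progress, C8-C11 has covered 31% of the way to its product bond order at the transition state, and C6-C1 has covered 53% of the way to its product bond order. The two forming bonds have made 42% of their change in bond order on average. The blind forecast that the transition state would be central holds: the transition state is central.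

And how high is the climb? Energies are given in free energy (low modes after Grimme, 1 atm) at ωB97X-D/def2-SVP//B3LYP-D3(BJ)/def2-SVP in the gas phase, unless something else is named, and a barrier is counted from the complex of the two partners. Across the whole step the calculation gives a -4.2 kcal/mol reaction energy in free energy (low modes after Grimme, 1 atm) between the minima at the two ends of the path at ωB97X-D/def2-SVP//B3LYP-D3(BJ)/def2-SVP in the gas phase. Splitting the electronic barrier into its parts, the 23.1 kcal/mol of electronic energy to distort partner A, the 14.0 kcal/mol of electronic energy to distort partner B and the electronic interaction energy of -19.4 kcal/mol between them add up to the barrier of 17.7 kcal/mol in electronic energy above the separated molecules at B3LYP-D3(BJ)/def2-SVP in the gas phase. The climb in free energy comes out as a 31.3 kcal/mol barrier in free energy (low modes after Grimme, 1 atm) above the complex of the two partners at ωB97X-D/def2-SVP//B3LYP-D3(BJ)/def2-SVP in the gas phase. The blind forecast of 26.0 kcal/mol for the barrier in free energy (low modes after Grimme, 1 atm) above the complex of the two partners at ωB97X-D/def2-SVP//B3LYP-D3(BJ)/def2-SVP in the gas phase was 5.3 kcal/mol too low.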